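Take `Cl[c:1]1o[cH:4][cH:7][cH:3]1` and `O=C/[CH:2]=[CH:8]/c1ccco1`: of the four ways these two molecules can join, which one comes to the smallest barrier?

Start by reading the labels. In the ring partner, C1 carries the chlorine and is bonded to the ring oxygen. C4 is the other carbon on that oxygen, and C3 and C7 complete the ring, C3 on C1 and C7 on C4. In the open-chain partner, C2 carries the aldehyde group and C8 carries a furan ring.

What has to happen? Two new bonds must form, and there are two ways to pair the atoms. On the ortho paths C1-C2 and C4-C8 form; on the meta paths C1-C8 and C4-C2 form. Each pairing goes by two names, endo and exo, and that gives you four paths. On all of them C3-C7 rises to a double bond, while C1-C3, C7-C4 and C2-C8 each drop to a single bond. The endo ortho path runs `Cl[c:1]1o[cH:4][cH:7][cH:3]1.O=C/[CH:2]=[CH:8]/c1ccco1>>O=C[C@H:2]1[C@:1]2(Cl)O[C@@H:4]([CH:7]=[CH:3]2)[C@@H:8]1c1ccco1`. It ends at `O=C[C@@H]1[C@@H](c2ccco2)[C@@H]2C=C[C@@]1(Cl)O2`, the exo meta path at `O=C[C@@H]1[C@H]2C=C[C@](Cl)(O2)[C@H]1c1ccco1`, the endo meta path at `O=C[C@@H]1[C@@H](c2ccco2)[C@]2(Cl)C=C[C@H]1O2` and the exo ortho path at `O=C[C@H]1[C@H](c2ccco2)[C@@H]2C=C[C@@]1(Cl)O2`. At each transition state the reacting atoms form a ring of six atoms, and in each the aldehyde carbonyl group is s-cis to the reacting C2-C8 double bond.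

Two questions are open. How high is each barrier, and how evenly do the two new bonds form?

Begin with the endo ortho path. Its saddle point shows C1-C2 at 2.27 Å and C4-C8 at 1.93 Å at the transition state of the endo ortho path. How far have those bonds come? A word on language: by bond order is meant the Wiberg bond order in the IAO basis, at B3LYP-D3(BJ)/def2-SVP. In these terms, the two forming bonds have made 47% of their change in bond order on average at the transition state of the endo ortho path. Now fix the convention for energies: barriers are counted from the separated molecules; unless something else is named they are given in electronic energy, in the gas phase, at ωB97M-V/def2-TZVP//B3LYP-D3(BJ)/def2-SVP. The calculation gives a 20.0 kcal/mol barrier in electronic energy above the separated molecules at ωB97M-V/def2-TZVP//B3LYP-D3(BJ)/def2-SVP in the gas phase on the endo ortho path. Its end point comes with a reaction energy on the endo ortho path of -10.1 kcal/mol in electronic energy between the separate, relaxed molecules of the two sides at ωB97M-V/def2-TZVP//B3LYP-D3(BJ)/def2-SVP in the gas phase.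

Turn to the exo meta path. The optimised structure has C1-C8 at 2.04 Å and C4-C2 at 2.14 Å at the transition state of the exo meta path, and the two forming bonds have made 48% of their change in bond order on average. This path has a 19.9 kcal/mol barrier in electronic energy above the separated molecules at ωB97M-V/def2-TZVP//B3LYP-D3(BJ)/def2-SVP in the gas phase on the exo meta path. Its end point comes with a reaction energy on the exo meta path of -10.9 kcal/mol in electronic energy between the separate, relaxed molecules of the two sides at ωB97M-V/def2-TZVP//B3LYP-D3(BJ)/def2-SVP in the gas phase.

Next, the endo meta path. Here you find C1-C8 at 2.08 Å and C4-C2 at 2.09 Å at the transition state of the endo meta path, and the two forming bonds have made 49% of their change in bond order on average. This path shows a 20.9 kcal/mol barrier in electronic energy above the separated molecules at ωB97M-V/def2-TZVP//B3LYP-D3(BJ)/def2-SVP in the gas phase on the endo meta path. Behind it stands a reaction energy on the endo meta path of -9.5 kcal/mol in electronic energy between the separate, relaxed molecules of the two sides at ωB97M-V/def2-TZVP//B3LYP-D3(BJ)/def2-SVP in the gas phase.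

That leaves the exo ortho path. Its saddle point has C1-C2 at 2.24 Å and C4-C8 at 1.98 Å at the transition state of the exo ortho path, and the two forming bonds have made 47% of their change in bond order on average. You read off a 21.4 kcal/mol barrier in electronic energy above the separated molecules at ωB97M-V/def2-TZVP//B3LYP-D3(BJ)/def2-SVP in the gas phase on the exo ortho path. Behind it stands a reaction energy on the exo ortho path of -10.0 kcal/mol in electronic energy between the separate, relaxed molecules of the two sides at ωB97M-V/def2-TZVP//B3LYP-D3(BJ)/def2-SVP in the gas phase.

So what of the opening question? Across the four paths the calculation finds a range of 1.5 kcal/mol between the lowest and the highest value of the barrier in electronic energy above the separated molecules at ωB97M-V/def2-TZVP//B3LYP-D3(BJ)/def2-SVP in the gas phase in the series. Put the exo meta and endo ortho paths side by side: the barrier in electronic energy above the separated molecules at ωB97M-V/def2-TZVP//B3LYP-D3(BJ)/def2-SVP in the gas phase of the endo ortho path and that of the exo meta path lie 0.1 kcal/mol apart, which counts as about the same. Can you name one of them? The exo meta path and the endo ortho path lie too close to name a winner. Within the ortho pair, the barrier in electronic energy above the separated molecules at ωB97M-V/def2-TZVP//B3LYP-D3(BJ)/def2-SVP in the gas phase on the endo ortho path, 20.0 kcal/mol, is lower than that on the exo ortho path, 21.4 kcal/mol. Within the meta pair, the barrier in electronic energy above the separated molecules at ωB97M-V/def2-TZVP//B3LYP-D3(BJ)/def2-SVP in the gas phase of the endo meta path and that of the exo meta path lie 1.0 kcal/mol apart, which counts as about the same.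

What sets the transition states apart? As for their place along the path, the transition state is central in all four paths. And how evenly do the new bonds form? In rising order of the synchronicity at the transition state: the endo ortho path, 0.77; the exo ortho path, 0.83; the exo meta path, 0.94, and the endo meta path, 0.99, about the same. Which new bond has come further on the ortho paths? C4-C8 is further along than C1-C2 at the transition state of the endo ortho path, and at the transition state of the exo ortho path, C1-C2 is less advanced than C4-C8. And on the endo meta path? C1-C8 and C4-C2 are about equally far along at the transition state of the endo meta path.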